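In `O=[C:1]=[C:6](Cl)Cl.O=[C:3]=[C:5](Cl)Cl>>O=[C:1]1[C:6](Cl)(Cl)[C:3](=O)[C:5]1(Cl)Cl`, C6-C3 forms, C1-C5 forms, C6-C1 drops to a single bond and C5-C3 drops to a single bond.

The step drawn here, read from left to right, is a [2+2] cycloaddition of two ketenes to a cyclobutane-1,3-dione.

What are the two molecules? Both are the same compound, dichloroketene, `O=C=C(Cl)Cl`, and it enters the step twice. In one molecule, C1 bears the oxygen and is doubly bonded to C6, and C6 bears two chlorines. In the other, C3 bears the oxygen and is doubly bonded to C5, and C5 bears two chlorines.

Which end of one molecule meets which end of the other? Each new bond joins the oxygen-bearing carbon of one molecule to the chlorine-bearing carbon of its partner: C3 meets C6, and C1 meets C5.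

What is new in the product, `O=[C:1]1[C:6](Cl)(Cl)[C:3](=O)[C:5]1(Cl)Cl`? It has a four-membered ring, running C1, C6, C3, C5. The carbonyl carbons C1 and C3 stand opposite each other in that ring, and so do C6 and C5, each with its two chlorines.

Both barriers are electronic energies in the gas phase, counted from the separated molecules, on geometries from B3LYP-D3(BJ)/def2-SVP.

15.7 kcal/mol at B3LYP/def2-SVP, 7.8 kcal/mol at B3LYP-D3(BJ)/def2-SVP: this step's barrier moves by -7.9 kcal/mol between the two.

The class's own record, 50 steps computed alike: a median move of -6.7 kcal/mol, eight of ten from -8.0 kcal/mol to -5.1 kcal/mol: this step lies inside that span.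

Take the barrier at B3LYP/def2-SVP of a next step computed alike and add the median of its class; the barrier at B3LYP-D3(BJ)/def2-SVP should lie within 1.6 kcal/mol of that: in the class itself that held for eight of ten or more of the steps.

7.9 kcal/mol is this step's miss with nothing added, 1.2 kcal/mol its miss with the median added (15.7 kcal/mol gives 9.0 kcal/mol, against 7.8 kcal/mol at B3LYP-D3(BJ)/def2-SVP); the second is within the allowance.

This step belongs to the 50 steps counted.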